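On the board we have an allyl vinyl ether of a special kind: a ketene acetal carrying a methoxy group, its other oxygen bound to a stereocentre that also bears a primary amide and a vinyl group. `CO[C:1]([O:2][C@@H:5](C(N)=O)[CH:3]=[CH2:4])=[CH2:6]>>CO[C:1](=[O:2])[CH2:6][CH2:4]/[CH:3]=[CH:5]\C(N)=O`. The product as drawn is a methyl ester whose chain ends in an alkene next to the amide. One bond forms, C6-C4, and one breaks, O2-C5.

The Wiberg bond orders (IAO basis, at B3LYP-D3(BJ)/def2-SVP) of the bonds that change, each at the reactant end of the path, at the transition state and at the product end: C6-C4 0.00, 0.21, 1.00; O2-C5 0.92, 0.44, 0.00; C1-O2 1.02, 1.29, 1.73; C5-C3 1.01, 1.30, 1.90; C6-C1 1.77, 1.52, 0.98; C3-C4 1.97, 1.64, 1.03.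

The bond O2-C5 ties the acetal oxygen to the carbon bearing the amide, and C6-C4 joins the two terminal methylene carbons; at the transition state O2-C5, which breaks, has gone through 53% of its change in bond order, the most among the bonds that form or break, and C6-C4, which forms, through 20%, the least. A synchronicity of 1 would mean that the bonds that form or break (C6-C4 and O2-C5) have all gone through the same share of their change in bond order at the transition state; it is 0.56, and the bonds that only change their order are not counted in it. The reacting atoms close a ring of six atoms at the transition state, in a boat shape, with O2-C5 on one side of it. In the mode that belongs to the single imaginary frequency of 361i cm-1 at the transition state, O2-C5 has the largest share of the stretching of the two forming and breaking bonds: 59%.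

Atom by atom, the IAO charge, at B3LYP-D3(BJ)/def2-SVP, in e at the reactant end of the path, the transition state, the product end: C6 -0.44, -0.38, -0.28; C1 0.37, 0.42, 0.53; O2 -0.36, -0.47, -0.46; C5 0.04, -0.02, -0.19; C3 -0.15, -0.17, -0.12; C4 -0.28, -0.20, -0.24.

The atom O2 is the bridging oxygen of the drawing, sitting between the acetal carbon and the allylic stereocentre, and it is the carbonyl oxygen of the ester in the product; among the labelled atoms O2 has become more negative by 0.11 e on the way to the transition state, more than any other. The Wiberg orders of an atom's own changing bonds, summed at the reactant end of the path, then at the transition state, then at the product end: O2 (O2-C5 and C1-O2): 1.94, 1.73, 1.73, with a value at the transition state that is neither its lowest nor its highest by as much as 0.10.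

For this boat-shaped passage from the ketene acetal to the ester, we write down what the calculation gives, a barrier of 28.8 kcal/mol in electronic energy above the reactant at its lowest located minimum at ωB97M-V/def2-TZVP//B3LYP-D3(BJ)/def2-SVP in the gas phase.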